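The structures of `CC(C)=[C:2]1[O:6][C:3](=O)[C@H:5]1c1ncco1>>CC(C)=[C:2]=[O:6].O=[C:3]=[CH:5]c1ncco1` place their groups on three of the four ring atoms. The reactant `CC(C)=[C:2]1[O:6][C:3](=O)[C@H:5]1c1ncco1` is built on a four-membered ring of C2, O6, C3 and C5, one oxygen and three carbons. C2 bears no hydrogen: it is bonded to O6 and C5 and holds an exocyclic double bond to a carbon with two methyl groups. C3 also bears no hydrogen: it holds a carbonyl oxygen and is bonded to O6 and C5, with the carbonyl group and O6 forming the ester linkage of the ring. O6 therefore stands between C2 and C3, and C5 stands between the same two carbons on the opposite side of the ring. C5 bears one hydrogen and an oxazole ring, attached through the oxazole carbon that lies between its nitrogen and its oxygen. C5 is the one stereocentre of the reactant. The oxazole ring holds no bond that changes.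

As drawn, from left to right, this step is a [2+2] cycloreversion of a 4-alkylidene beta-lactone to two ketenes.

Two ring bonds break, C5-C2 and C3-O6, and they are opposite edges of the ring. C5-C2 joins the carbon with the exocyclic double bond to the carbon with the oxazole ring; C3-O6 joins the carbonyl carbon to the ring oxygen. The other two ring bonds are single as drawn in the reactant: O6-C2 rises to a double bond, and C5-C3 rises to a double bond. One molecule thus gives two, and the four-membered ring is gone. In `CC(C)=[C:2]=[O:6]`, C2 has double bonds to O6 and to the carbon with the two methyl groups. In `O=[C:3]=[CH:5]c1ncco1`, C3 has double bonds to C5 and to its carbonyl oxygen, and C5, with its hydrogen and oxazole ring, is no longer a stereocentre.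

In this class one molecule passes through the saddle point; level, geometries and harmonic frequencies: B3LYP-D3(BJ)/def2-SVP; an ideal gas, 298.15 K, 1 atm; barriers count from the reactant at its lowest located minimum. The Gibbs free energy of activation is the electronic barrier plus the changes in zero-point energy and thermal enthalpy, plus the entropy term, which is minus the temperature times the change in entropy. This reaction's barrier: 55.4 kcal/mol in electronic energy, 51.8 kcal/mol in free energy; the correction is -3.6 kcal/mol. The entropy term alone comes to -0.9 kcal/mol: a single molecule keeps its translation and nearly all its rotation on the way to the saddle point. Over 55 counted reactions of the class: a median of -3.2 kcal/mol, -3.7 kcal/mol to -2.8 kcal/mol for four in five; here it lies inside that range. Taking 3.2 kcal/mol off the electronic barrier of each of these reactions gave the one in free energy to within 0.5 kcal/mol in at least four cases in five: the margin to keep. Here: 55.4 kcal/mol less 3.2 kcal/mol leaves 52.2 kcal/mol, against 51.8 kcal/mol computed: 0.4 kcal/mol apart, inside the margin.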